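`[CH:4]#[N+:6][CH2-:9].CS[C:7](C)=[CH2:8]>>CS[C@@:7]1(C)[CH2:9][N:6]=[CH:4][CH2:8]1`

`[CH:4]#[N+:6][CH2-:9].C[C:7](C=O)=[CH2:8]>>C[C@:7]1(C=O)[CH2:9][N:6]=[CH:4][CH2:8]1`

Each of the two reactions drawn here, read from left to right, is a 1,3-dipolar cycloaddition of a nitrile ylide to an alkene.

What stays the same in both reactions is the nitrile ylide, where C4 is triply bonded to N6 and N6 is bonded to the methylene carbon C9, with a positive charge drawn on N6 and a negative one on C9. The frame of the alkene is also shared: a terminal methylene carbon C8 double-bonded to C7, and a methyl group on C7. In both, two bonds form, C4-C8 and C9-C7, none breaks, C4-N6 drops to a double bond, and C8-C7 drops to a single bond. The one group that is changed sits directly on C7, an atom that gains a bond: the methylthio member carries a methylthio group there, joined through sulfur, and the formyl member a formyl group, joined through its carbonyl carbon. Each product is a five-membered ring with one nitrogen and one carbon-nitrogen double bond. In it, C7 bears the methyl group and the changed group.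

No lower barrier is named where the two lie within 1.0 kcal/mol; both levels use one set of geometries, optimised at B3LYP-D3(BJ)/def2-SVP; the barriers are given in electronic energy, in the gas phase; either member's barrier starts from the separated molecules. At M06-2X/def2-TZVP, the methylthio member has a barrier of 8.5 kcal/mol and the formyl member one of 2.4 kcal/mol; the formyl member's is the lower by 6.1 kcal/mol. The barriers at ωB97M-V/def2-TZVP are 8.2 kcal/mol for the methylthio member and 2.7 kcal/mol for the formyl member; the formyl member's is the lower by 5.5 kcal/mol. Between M06-2X/def2-TZVP and ωB97M-V/def2-TZVP the two barriers move by -0.3 kcal/mol (the methylthio member) and +0.3 kcal/mol (the formyl member); taken as the formyl member's barrier less the methylthio member's, the gap is -6.1 kcal/mol at M06-2X/def2-TZVP and -5.5 kcal/mol at ωB97M-V/def2-TZVP, a move of 0.6 kcal/mol. For the 72 pairs counted in this class, which 93 reactions make up, by size, the median move is 0.3 kcal/mol for a barrier and 0.2 kcal/mol for a gap, and eight gaps of ten move by 0.4 kcal/mol or less; of the 62 pairs whose gap is called at M06-2X/def2-TZVP, the order at ωB97M-V/def2-TZVP is the same in 59, the reverse in none and too close to call in 3; this pair is one of those counted. As for a further pair of this class, the gap at M06-2X/def2-TZVP stands for the gap at ωB97M-V/def2-TZVP, give or take 0.4 kcal/mol in eight cases of ten; the barriers themselves move somewhat further: 0.3 kcal/mol in the median against 0.2 kcal/mol, less than twice as far; these numbers are on the change of level alone, not on how true either level is. This pair's own move of the gap, 0.6 kcal/mol, lies beyond the 0.4 kcal/mol that covers eight cases of ten; and the order stands: the lower barrier is the formyl member's at M06-2X/def2-TZVP and at ωB97M-V/def2-TZVP.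

How often such an estimate holds was counted on some computed cases of the class; for further cases it may hold less often.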